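What sits on the reacting atoms? In `[O:3]=[C:6]([CH2:1][SiH3:7])Cc1cccnc1` the silyl group, with its silicon Si7, is bonded to the methylene carbon C1. C1 is bonded to the carbonyl carbon C6, which carries O3 and also a methylene link to a ring. That ring has six atoms, one of them a nitrogen. The change as drawn is `c1cncc(C[C:6](=[O:3])[CH2:1][SiH3:7])c1>>c1cncc(C[C:6]([O:3][SiH3:7])=[CH2:1])c1`. Si7-O3 forms and Si7-C1 breaks, while C1-C6 rises to a double bond and C6-O3 drops to a single bond. As drawn, from left to right, this step is a 1,3-shift of a silyl group from carbon to oxygen.

How high is the saddle point between these two structures? And which number deserves the name of barrier, given that one saddle point can be quoted in several kinds of energy and from more than one zero? Any figure needs its terms fixed: unless something else is named, an energy here is an electronic energy at ωB97M-V/def2-TZVP on geometries from B3LYP-D3(BJ)/def2-SVP in the gas phase, and a barrier is counted from the reactant at its lowest located minimum. On these terms the calculation finds a 29.4 kcal/mol barrier in electronic energy above the reactant at its lowest located minimum at ωB97M-V/def2-TZVP//B3LYP-D3(BJ)/def2-SVP in the gas phase.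

Does that figure move once the vibrations count? With zero-point energy included, the saddle point stands at a 28.7 kcal/mol barrier in electronic energy with zero-point energy above the reactant at its lowest located minimum at ωB97M-V/def2-TZVP//B3LYP-D3(BJ)/def2-SVP in the gas phase. Going from electronic energy to electronic energy with zero-point energy at B3LYP-D3(BJ)/def2-SVP in the gas phase moves the barrier, counted from the reactant at its lowest located minimum, by 0.7 kcal/mol, which counts as about the same.

What does a sceptic see in the enthalpy? The same saddle point has a 28.3 kcal/mol barrier in enthalpy above the reactant at its lowest located minimum at ωB97M-V/def2-TZVP//B3LYP-D3(BJ)/def2-SVP in the gas phase. Going from electronic energy to enthalpy at B3LYP-D3(BJ)/def2-SVP in the gas phase lowers the barrier, counted from the reactant at its lowest located minimum, by 1.1 kcal/mol.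

Free energy is the next kind to test, in the harmonic treatment to begin with, where the step has a 29.0 kcal/mol barrier in free energy (harmonic, 1 atm) above the reactant at its lowest located minimum at ωB97M-V/def2-TZVP//B3LYP-D3(BJ)/def2-SVP in the gas phase. Going from electronic energy to free energy (harmonic, 1 atm) at B3LYP-D3(BJ)/def2-SVP in the gas phase moves the barrier, counted from the reactant at its lowest located minimum, by 0.4 kcal/mol, which counts as about the same.

The soft vibrations need a second look. The treatment of low modes after Grimme places the entropy of each vibration between that of a harmonic oscillator and that of a free rotor, the closer to the rotor the softer the vibration, while zero-point energy and enthalpy stay harmonic. Treated this way, the step has a 29.0 kcal/mol barrier in free energy (low modes after Grimme, 1 atm) above the reactant at its lowest located minimum at ωB97M-V/def2-TZVP//B3LYP-D3(BJ)/def2-SVP in the gas phase. Going from electronic energy to free energy (low modes after Grimme, 1 atm) at B3LYP-D3(BJ)/def2-SVP in the gas phase moves the barrier, counted from the reactant at its lowest located minimum, by 0.4 kcal/mol, which counts as about the same.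

What remains is the standard state. On the molar standard state the harmonic treatment yields a 29.0 kcal/mol barrier in free energy (harmonic, 1 M) above the reactant at its lowest located minimum at ωB97M-V/def2-TZVP//B3LYP-D3(BJ)/def2-SVP in the gas phase. The treatment after Grimme, on that same standard state, yields a 29.0 kcal/mol barrier in free energy (low modes after Grimme, 1 M) above the reactant at its lowest located minimum at ωB97M-V/def2-TZVP//B3LYP-D3(BJ)/def2-SVP in the gas phase.

From where is all this counted? The reactant here is one molecule, and the minimum at the reactant end of the path is a starting point of its own. The step has a 29.4 kcal/mol barrier in electronic energy above the minimum at the reactant end of the path at ωB97M-V/def2-TZVP//B3LYP-D3(BJ)/def2-SVP in the gas phase.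

Where does the step lead? The step shows a reaction energy in electronic energy between the minima at the two ends of the path at B3LYP-D3(BJ)/def2-SVP in the gas phase that comes to -4.6 kcal/mol. The step has a reaction energy in electronic energy between the minima at the two ends of the path at ωB97M-V/def2-TZVP//B3LYP-D3(BJ)/def2-SVP in the gas phase that comes to -7.0 kcal/mol.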